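Read against `CC[C@:1](CC(=O)C(F)(F)F)([CH2:5]C)[S@:7](C)=[O:4]>>CC/[C:1](CC(=O)C(F)(F)F)=[CH:5]\C.C[S:7][OH:4]`, the bonds to make and break are these: H5-O4 forms, while H5-C5 and C1-S7 break. As drawn, from left to right, this step is a sulfoxide syn elimination.

What is the molecule on the left? It is a single sulfoxide, `CCC(CC)(CC(=O)C(F)(F)F)[S@](C)=O`. Its sulfur, S7, is bonded to C1, to O4 and to a methyl group. C1 bears S7, an ethyl group, a second ethyl group whose methylene carbon is C5, and a methylene group that leads to a trifluoromethyl ketone. C5 is the carbon that carries H5. S7 is drawn as a stereocentre; C1 is not one, and has a stereo mark only because the label on C5 tells its two ethyl groups apart.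

What becomes of the carbon skeleton? It ends up in `C/[CH:5]=[C:1](\CC)CC(=O)C(F)(F)F`, an alkene, and C1-C5 rises to a double bond. The methyl group on C5 is drawn on the same side of that double bond as the ethyl group on C1, opposite the side chain with the ketone. C1 is no stereocentre on this side of the arrow either.

Where do sulfur and oxygen end up? They stand in a separate molecule, `CSO`, which is methanesulfenic acid, and H5 is its hydroxyl hydrogen. The sulfur-oxygen bond is drawn double on the left and single on the right, and this sulfur is drawn with no stereocentre.

The class is one in which one molecule becomes two; energies, geometries and harmonic frequencies alike come from B3LYP-D3(BJ)/def2-SVP, gas phase; for both reaction energies the reactant side's energy is taken off the product side's: a difference between the separate, relaxed molecules of the two sides. This step's reaction energy is 12.3 kcal/mol in electronic energy and 9.3 kcal/mol with zero-point energy: a correction of -3.0 kcal/mol. The correction is a change in zero-point energy, the energy that every vibration keeps even at absolute zero: where one molecule splits, some of its vibrations turn into translation and rotation of the two parts, which takes from the product side's zero-point energy. Over 8,144 computed steps of every class in which one molecule becomes two (up to 24 non-hydrogen atoms), -3.8 kcal/mol is the median correction, and from -5.0 kcal/mol to -2.4 kcal/mol lie four in five; so a step of no known class is estimated by its electronic reaction energy less 3.8 kcal/mol, with 1.4 kcal/mol as the margin. In this class by itself 93 steps are counted: a median correction of -2.9 kcal/mol, with four in five from -3.2 kcal/mol to -2.5 kcal/mol; this step's own correction lies inside that range. Knowing the class sharpens the estimate: take 2.9 kcal/mol off the electronic reaction energy of a further step to reach the one with zero-point energy, margin 0.4 kcal/mol, as far as that range reaches from the median; a margin here is on the correction alone, not on the reaction energy's own accuracy. Here the rule by the count of molecules yields 8.5 kcal/mol and the calculation 9.3 kcal/mol: a gap of 0.8 kcal/mol, inside that rule's margin of 1.4 kcal/mol. By the class's rule the estimate is 12.3 kcal/mol less 2.9 kcal/mol, or 9.4 kcal/mol: a gap of 0.1 kcal/mol to the computed 9.3 kcal/mol, inside that rule's margin of 0.4 kcal/mol; the nearer estimate is the class's.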